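How high is the barrier for the cyclohexyl radical to bond to this substrate?

`O=C(O[C@H]1C[C@@]2(CC(=O)[C:2]1=[CH2:8])[C@@H](C(OCC)=O)CC[C@H]2C(C)C)C.C1[CH:9]CCCC1>>[C@@H]1(CC[C@@H](C(C)C)[C@@]12C[C@H](OC(=O)C)[C:2]([CH2:8][CH:9]1CCCCC1)C(C2)=O)C(=O)OCC`

As drawn, the step is an addition of a carbon radical to the methylene carbon of an alkene that bears a carbonyl group.

Which bonds change between the two sides? One bond forms, C8-C9, between the methylene carbon of the substrate and the ring carbon of the cyclohexyl radical that carries the unpaired electron as drawn. No bond breaks. C8-C2 drops to a single bond, and in the product the unpaired electron is drawn on C2.

What sits on the reacting atoms? C8 carries two hydrogens and no other group. C2 stands in a six-membered ring, between a ketone carbonyl carbon and a ring carbon that bears an acetoxy group. That ring shares a spiro carbon with a five-membered ring carrying the ethyl ester and the isopropyl group. C9 carries one hydrogen and two ring methylene groups.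

How long is the alkene bond in the reactant? The substrate has a C8-C2 length of 1.33 Å at the path's start.

How close do the two carbons stand at the transition state, and what has become of the alkene bond there? The transition state has C8-C9 measuring 2.36 Å at the transition state next to a C8-C2 distance of 1.35 Å in the transition state.

And in the product? The product has C8-C9 at 1.55 Å at the product end of the path and a C8-C2 distance of 1.49 Å at the product end.

Now the height of the climb. For the energies, the scale is gas-phase free energy (Grimme's treatment of low modes, 1 atm and 298 K), from the complex of both partners. The source of the energies and structures is a neural network potential, OrbMol v2. The cyclohexyl radical and the substrate face a barrier that comes to 4.7 kcal/mol. The start is one located arrangement of the partners, in one conformer, which need not be the lowest.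

Where does the step end? The step comes with a -24.9 kcal/mol reaction energy between the two end minima. The potential imitates ωB97M-V in def2-TZVPD.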